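Student: Can you walk me through this reaction, from the two separate molecules to the ring?

Tutor: Let us begin with the drawing, `CC(=O)[C:4]#[N+:5][S-:9].CC/[CH:7]=[CH:3]/C=O>>CC[C@H:7]1[C:4](C(C)=O)=[N:5][S:9][C@@H:3]1C=O`. Take the left-hand molecule. C4 carries an acetyl group and is triply bonded to N5. N5 bears a positive formal charge and is bonded to S9, which bears a negative formal charge and stands at the end of the chain. In the other molecule, C7 and C3 are doubly bonded and each holds one hydrogen. C7 carries an ethyl group, and C3 carries an aldehyde group. So C4 and C3 each stand next to a carbonyl carbon. As drawn, from left to right, this step is a 1,3-dipolar cycloaddition of a nitrile sulfide to an alkene.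

Now read the right-hand side. C4 is bonded to C7, and S9 is bonded to C3, so two bonds form: C4-C7 and S9-C3. C7-C3 drops to a single bond, and C4-N5, triple on the left, is drawn double on the right. Both formal charges are gone. The acetyl, ethyl and aldehyde groups are drawn unchanged, each on the atom that carried it. Going round the new ring you meet C7, C4, N5, S9 and C3. The ring of the product has five members.

We need two conventions for the walk along the path. Barriers are counted from the complex of the two partners; unless something else is named they are given in electronic energy, in the gas phase, at B3LYP-D3(BJ)/def2-SVP. Also, bond orders are Wiberg bond orders in the IAO basis.

Keep your eye on the pair C4 and C7, and on the pair S9 and C3. 3% into the stretch of the path in which the bonds change, the electronic energy at B3LYP-D3(BJ)/def2-SVP in the gas phase stands at 6.2 kcal/mol above the complex of the two partners; C4-C7 is 2.56 Å long (bond order 0.07), S9-C3 is 3.13 Å long (0.04).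

Where does the transition state lie? The transition state lies at 27% of the stretch of the path in which the bonds change, and judged by how far the bond changes have come, the transition state is early.

Look again at C4-C7 and S9-C3 at that place. 27% into the stretch of the path in which the bonds change, the electronic energy at B3LYP-D3(BJ)/def2-SVP in the gas phase stands at 8.5 kcal/mol above the complex of the two partners; C4-C7 is 2.20 Å long (bond order 0.27), S9-C3 is 2.95 Å long (0.15).

The point at 27% of that stretch is not the path's end: its energy stands 44.4 kcal/mol above the minimum at the product end of the path. For the whole step the calculation gives a -35.9 kcal/mol reaction energy in electronic energy between the minima at the two ends of the path at B3LYP-D3(BJ)/def2-SVP in the gas phase.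

How high is the barrier on this path? The computed values are an 8.5 kcal/mol barrier in electronic energy above the complex of the two partners at B3LYP-D3(BJ)/def2-SVP in the gas phase, and beside it an 11.5 kcal/mol barrier in electronic energy above the complex of the two partners at ωB97M-V/def2-TZVP//B3LYP-D3(BJ)/def2-SVP in the gas phase. The path has a single stage.

Do the two new bonds change together or one after the other? Along the path C4-C7 changes before S9-C3.

And where along the stretch does each reach the midpoint of its change? C4-C7 reaches half of its change at 39% of the stretch of the path in which the bonds change, and S9-C3 reaches half of its change at 56% of that stretch. On the same geometries the more reliable ωB97M-V/def2-TZVP gives this step a reaction energy of -47.1 kcal/mol.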